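`CS(=O)(=O)[N:6]=[N+:9]=[N-:3].C[C:5]#[C:4]C=O`

Two bonds have to be made and none is drawn as broken: N6-C5 and N3-C4, in `CS(=O)(=O)[N:6]=[N+:9]=[N-:3].C[C:5]#[C:4]C=O>>CS(=O)(=O)[n:6]1[n:9][n:3][c:4](C=O)[c:5]1C`. As drawn, from left to right, this step is a 1,3-dipolar cycloaddition of an azide to an alkyne. Take nothing here on trust, and read the atoms one at a time. N6 carries the methanesulfonyl group and is bonded to N9, the central nitrogen, which bears the formal positive charge. N9 is bonded in turn to N3, the terminal nitrogen, which bears the formal negative charge. In the other molecule, C5 carries the methyl group, C4 carries the aldehyde group, and C5-C4 is drawn as a triple bond. Each new bond joins one end of the chain of three nitrogens to one end of that triple bond: N6 goes to C5, and N3 goes to C4.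

The product is a ring of five atoms. In it, N6 keeps the methanesulfonyl group, C5 keeps the methyl group and C4 keeps the aldehyde group. N6-N9, N9-N3 and C5-C4 all stand in that ring as drawn.

The drawing gives no energy and no distance, so those have to come from the calculation. For all that comes now, energies are given in electronic energy at B3LYP-D3(BJ)/def2-SVP in the gas phase and a barrier is counted from the complex of the two partners, unless something else is named. Likewise, the charges are IAO charges and the bond orders are of Wiberg's kind, in the IAO basis.

How far apart do N6 and C5 stand on the way up, and N3 and C4? The point at 25% of the stretch of the path in which the bonds change has an electronic energy at B3LYP-D3(BJ)/def2-SVP in the gas phase of 22.0 kcal/mol above the complex of the two partners, with 2.34 Å for N6-C5 (bond order 0.19), 2.15 Å for N3-C4 (0.27). N6-C5 and N3-C4 remain the pair to watch. Where does the transition state lie? The transition state comes at 28% of the stretch of the path in which the bonds change. And how high is it? The calculation finds a 22.1 kcal/mol barrier at B3LYP-D3(BJ)/def2-SVP in the gas phase, in electronic energy, above the complex of the two partners. Next to that stands a 24.9 kcal/mol barrier at ωB97M-V/def2-TZVP//B3LYP-D3(BJ)/def2-SVP in the gas phase, in electronic energy, above the complex of the two partners.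

A height alone says nothing of the bonds, so the sceptic asks again. How far have N6-C5 and N3-C4 come at that saddle point, taken as a pair? At the transition state the two forming bonds stand, on average, at 21% of their change in bond order; under 40% counts as early and over 60% as late, so it is early; the per cent of the stretch measures something else, the place on the way. Along the path the bonds change in one stage.

N9 stands in neither new bond, and the next look goes to the atoms that do. What lengths do N6-C5 and N3-C4 reach on the other side of the saddle point? The point at 98% of the stretch of the path in which the bonds change has an electronic energy at B3LYP-D3(BJ)/def2-SVP in the gas phase of 37.3 kcal/mol below the complex of the two partners, with 1.47 Å for N6-C5 (bond order 1.17), 1.40 Å for N3-C4 (1.23). The point at 98% of that stretch is not the path's end: its energy stands 25.1 kcal/mol above the minimum at the product end of the path. For the step, the calculation puts a -62.4 kcal/mol reaction energy at B3LYP-D3(BJ)/def2-SVP in the gas phase, in electronic energy, between the minima at the two ends of the path.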